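As drawn, the reactant `C=[C:4]([O:5]C)/[C:3](N)=[CH:9]/N` carries a methoxy group on C4, joined through O5, and C4 is also the inner carbon of a terminal methylene unit. Its neighbour C3 bears an amino group and is doubly bonded to C9, which carries a second amino group and one hydrogen. In the product `C=[C:4]=[C:3](N)[CH:9](N)[O:5]C` the methoxy oxygen sits on C9, now a saturated carbon holding an amino group, the methoxy group and a hydrogen. The methylene carbon, C4 and C3 make up a cumulated pair of double bonds. The bookkeeping is short. C9-O5 forms and C4-O5 breaks. C3-C9 drops to a single bond, and C4-C3 rises to a double bond. The reacting atoms C4, C3, C9 and O5 close a ring of four atoms at the transition state.

From the structures alone, the forecaster reasoned that an alkoxy oxygen passing between the two ends of a three-carbon unit would be costly in the gas phase. It reasoned that the two amino groups would stabilise positive character growing on the three carbons as the oxygen leaves, so that the barrier should be reduced by this polarisation yet still pay for the charge separation. The forecaster argued that stretching the old carbon-oxygen bond would create that stabilised character, so the breaking was expected to run ahead of the forming. The forecaster judged the product to be the less stable side, so the saddle point was expected to lie toward the product. No intermediate was expected, and the oxygen should pass over in one continuous stage.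

Two conventions are needed for what the calculation shows along the path: energies are given in electronic energy at B3LYP-D3(BJ)/def2-SVP in the gas phase, unless something else is named, and a barrier is counted from the minimum at the reactant end of the path, and bond orders are Wiberg bond orders in the IAO basis.

The place to look is the top of the path, where O5 stands between its two carbon partners. There, 49% into the stretch of the path in which the bonds change, the electronic energy at B3LYP-D3(BJ)/def2-SVP in the gas phase stands at 68.5 kcal/mol above the minimum at the reactant end of the path; C9-O5 is 1.97 Å long (bond order 0.38), C4-O5 is 1.92 Å long (0.40). As to its location, the transition state lies at 49% of the stretch of the path in which the bonds change. The climb from the reactant end appears as a barrier of 68.5 kcal/mol in electronic energy above the minimum at the reactant end of the path at B3LYP-D3(BJ)/def2-SVP in the gas phase. A single-point treatment on the same geometries yields a barrier of 70.8 kcal/mol in electronic energy above the minimum at the reactant end of the path at ωB97M-V/def2-TZVP//B3LYP-D3(BJ)/def2-SVP in the gas phase. Regarding the height, the blind forecast of 33.0 kcal/mol for the barrier in electronic energy above the minimum at the reactant end of the path at B3LYP-D3(BJ)/def2-SVP in the gas phase came out 35.5 kcal/mol too low.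

How the two carbon-oxygen bonds share the path is a separate question, and the relevant markers are their midpoints of change. In the calculation, C4-O5 is half changed at 42% of the stretch of the path in which the bonds change, and C9-O5 is half changed at 57% of that stretch. On the matter of sequence, the blind forecast that C4-O5 would change before C9-O5 along the path has the numbers leaning in its favour: they put C4-O5 ahead, though not by enough on every measure for a firm call. The forecast that the transition state would be late does not hold: judged by how far the bond changes have come, the transition state is central.

What remains is the product end of the stretch, where the oxygen's contact with each of the two carbons can be inspected once more. At that end, 100% into the stretch of the path in which the bonds change, the electronic energy at B3LYP-D3(BJ)/def2-SVP in the gas phase stands at 36.8 kcal/mol above the minimum at the reactant end of the path; C9-O5 is 1.48 Å long (bond order 0.86), C4-O5 is 2.45 Å long (0.02). For the profile as a whole, the blind forecast that the path would run in one stage holds: the path has a single stage.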